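Student: What changes between the two sides of this step, atom by atom, and what can I carry over from its numbers to a further step?

Tutor: Start with the groups on the reacting atoms, as the drawing has them: `C[CH2:1][OH:4].COC[N:7]=[C:8](C)C>>C[CH:1]=[O:4].COC[NH:7][CH:8](C)C`. On the left, C1 carries a methyl group, one plain hydrogen, H1, and O4, which holds H4. N7 bears a methoxymethyl group and is double-bonded to C8, and C8 bears two methyl groups. As drawn, from left to right, this step is an uncatalysed transfer of two hydrogens from an alcohol to an imine.

The alcohol is ethanol, and the imine takes up H4 and H1. On the right stand acetaldehyde and an amine, and each of the four molecules is neutral as drawn. H1 passes from C1 to C8: the H1-C1 bond breaks and the H1-C8 bond forms. H4 passes from O4 to N7: the O4-H4 bond breaks and the H4-N7 bond forms. In acetaldehyde, C1-O4 rises to a double bond, and C1 has one hydrogen left. In the amine, C8-N7 drops to a single bond, N7 holds the former H4, and C8 with the former H1 and its two methyl groups makes up an isopropyl group on N7.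

Electronic energies in the gas phase are used throughout; reaction energies are differences between the separate, relaxed molecules of the two sides; only the level of the energy changes: the geometries are those of B3LYP-D3(BJ)/def2-SVP. For this step the calculation gives a reaction energy of -4.2 kcal/mol at M06-2X/def2-TZVP and of -5.7 kcal/mol at ωB97M-V/def2-TZVP; the shift is -1.5 kcal/mol. For this class (168 counted steps), shifts run from -1.6 kcal/mol to -0.9 kcal/mol in eight cases of ten, with a median of -1.2 kcal/mol; this step, one of those counted, lies inside that span. On a further step of the class, the reaction energy at ωB97M-V/def2-TZVP is estimated as the one at M06-2X/def2-TZVP less 1.2 kcal/mol, give or take 0.4 kcal/mol, that span's farthest reach from its median; the margin tells how well the one level can stand in for the other in this class, not how accurate either is. For this step the rule yields -4.2 kcal/mol less 1.2 kcal/mol, that is -5.4 kcal/mol; the value computed at ωB97M-V/def2-TZVP is -5.7 kcal/mol; 0.3 kcal/mol apart, inside the margin.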